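Start with what the drawings show. The furan `Clc1ccco1`, with labels `Cl[c:7]1o[cH:4][cH:6][cH:1]1`, is a five-membered ring with one oxygen. That oxygen is flanked by C7 and C4. C7 carries the chlorine, C4 carries a hydrogen, and C1 and C6 make up the back of the ring. The partner `C/C=C/C=O`, with labels `C/[CH:2]=[CH:5]/C=O`, is an open chain. In it C2 bears the methyl group and C5 bears the aldehyde group, and the two carbons are joined by a double bond drawn trans.

The product `C[C@@H:2]1[C@@H:5](C=O)[C@:7]2(Cl)[CH:1]=[CH:6][C@H:4]1O2` tells which ends meet. C7-C5 forms, which puts the chlorine-bearing carbon next to the aldehyde-bearing one. C4-C2 forms at the other side, next to the methyl group. C7-C1 drops to a single bond, C6-C4 drops to a single bond, and C5-C2 drops to a single bond. C1-C6 rises to a double bond. The ring oxygen stays bonded to C7 and C4 and ends up as the bridge of a bicycle.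

At the saddle point the reacting atoms form a ring of six atoms, and the approach is exo, with the aldehyde's carbonyl group s-cis to the reacting C5-C2 double bond. The saddle point and the minima on both sides were optimised at B3LYP-D3(BJ)/def2-SVP; every other level is a single point on those structures.

How high is the barrier, and how does the number depend on the level chosen? What does each level give for the reaction energy? One convention comes before any energy: unless something else is named, an energy here is an electronic energy at B3LYP-D3(BJ)/def2-SVP in the gas phase, and a barrier is counted from the separated molecules.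

For the barriers, keeping the structures of the saddle point and of the minima on both sides as B3LYP-D3(BJ)/def2-SVP gave them, the barrier in electronic energy above the separated molecules in the gas phase is 17.5 kcal/mol at B3LYP-D3(BJ)/def2-SVP, 27.2 kcal/mol at B3LYP/6-31G(d), 21.9 kcal/mol at B3LYP-D3(BJ)/def2-TZVP, 19.7 kcal/mol at M06-2X/6-311+G(d,p), 20.3 kcal/mol at ωB97X-D/def2-SVP and 24.5 kcal/mol at ωB97X-D/def2-TZVP.

The reaction energies get a paragraph of their own. The geometry's own level yields a -8.0 kcal/mol reaction energy in electronic energy between the separate, relaxed molecules of the two sides at B3LYP-D3(BJ)/def2-SVP in the gas phase. Next stands a -0.2 kcal/mol reaction energy in electronic energy between the separate, relaxed molecules of the two sides at B3LYP/6-31G(d)//B3LYP-D3(BJ)/def2-SVP in the gas phase. Then comes a -2.7 kcal/mol reaction energy in electronic energy between the separate, relaxed molecules of the two sides at B3LYP-D3(BJ)/def2-TZVP//B3LYP-D3(BJ)/def2-SVP in the gas phase. After that there is a -12.9 kcal/mol reaction energy in electronic energy between the separate, relaxed molecules of the two sides at M06-2X/6-311+G(d,p)//B3LYP-D3(BJ)/def2-SVP in the gas phase. The remaining two entries are a -14.0 kcal/mol reaction energy in electronic energy between the separate, relaxed molecules of the two sides at ωB97X-D/def2-SVP//B3LYP-D3(BJ)/def2-SVP in the gas phase and a -9.1 kcal/mol reaction energy in electronic energy between the separate, relaxed molecules of the two sides at ωB97X-D/def2-TZVP//B3LYP-D3(BJ)/def2-SVP in the gas phase.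

Now the shifts of the barrier against the geometry's own level, in the same order. In electronic energy in the gas phase, the change from B3LYP-D3(BJ)/def2-SVP to B3LYP/6-31G(d)//B3LYP-D3(BJ)/def2-SVP raises the barrier, counted from the separated molecules, by 9.7 kcal/mol. In electronic energy in the gas phase, the change from B3LYP-D3(BJ)/def2-SVP to B3LYP-D3(BJ)/def2-TZVP//B3LYP-D3(BJ)/def2-SVP raises the barrier, counted from the separated molecules, by 4.4 kcal/mol. In electronic energy in the gas phase, the change from B3LYP-D3(BJ)/def2-SVP to M06-2X/6-311+G(d,p)//B3LYP-D3(BJ)/def2-SVP raises the barrier, counted from the separated molecules, by 2.2 kcal/mol. In electronic energy in the gas phase, the change from B3LYP-D3(BJ)/def2-SVP to ωB97X-D/def2-SVP//B3LYP-D3(BJ)/def2-SVP raises the barrier, counted from the separated molecules, by 2.8 kcal/mol. In electronic energy in the gas phase, the change from B3LYP-D3(BJ)/def2-SVP to ωB97X-D/def2-TZVP//B3LYP-D3(BJ)/def2-SVP raises the barrier, counted from the separated molecules, by 7.0 kcal/mol.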